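Begin with me at the reactant end of the path, before any bond has started to change. Here is the whole step as drawn: `C[S@:6](=[O:3])[C:9](C)(C)[CH3:5]>>C[S:6][OH:3].C[C:9](C)=[CH2:5]`. The step drawn here, read from left to right, is a sulfoxide syn elimination.

What do you have on the left? One molecule, `C[S@:6](=[O:3])[C:9](C)(C)[CH3:5]`, and everything that happens starts from it. Take the sulfur, S6, as your anchor. It carries three partners: a methyl group, the oxygen O3, drawn with a double bond, and the carbon C9. The sulfur is also drawn with a defined configuration, and you will find that mark on neither product.

Now look at C9. What sits on it? Four bonds, all drawn single: one to S6 and three to carbons. Two of those carbons are plain methyl groups, and the third is C5, which is a methyl carbon as well, so the group on sulfur is a tert-butyl group. C9 bears no hydrogen of its own. The hydrogen that moves is H5, one of the three on C5, and the other two stay where they are.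

And on the right? Two molecules. The first is `C[S:6][OH:3]`, a sulfenic acid: the methyl group is still on S6, S6 is bonded to O3, and O3 now carries the former H5. The second is `C[C:9](C)=[CH2:5]`, isobutene: C9 still holds its two methyl groups, and C5 has become a methylene end.

Which bonds have to change to get from left to right? Read them off the labels. One bond forms: H5-O3 forms, and this new bond puts the hydrogen on the oxygen. Two bonds break. H5-C5 breaks, which takes the hydrogen off carbon. C9-S6 breaks, which parts the sulfur fragment from the hydrocarbon fragment. C5-C9 rises to a double bond, the one you see in the alkene, and S6-O3 drops to a single bond.

So five named atoms take part: S6, O3, H5, C5 and C9. The methyl group on sulfur and the two methyl groups on C9 are carried along as bystanders in this drawing, with none of their bonds on the list of changes.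

A bond's progress is the share made of its change in Wiberg bond order from end to end of the path; the energies, electronic, in the gas phase, at B3LYP-D3(BJ)/def2-SVP, count from the minimum at the reactant end of the path. This step's barrier is 22.4 kcal/mol and its reaction energy +3.1 kcal/mol. The saddle point in numbers: H5-O3 1.30 Å (bond order 0.39), H5-C5 1.32 Å (bond order 0.50) and C9-S6 2.51 Å (bond order 0.35). At the saddle point the three forming and breaking bonds have come 51% of their way on the mean; its class, 34 steps computed alike, has a median of 50%, with eight of ten from 49% to 52%: this step lies at the upper edge of that span, within a point of its end. Of these steps the half with a reaction energy of +1.1 kcal/mol or under has its saddle points at a median of 50%, the other half at 51%: within a point of each other: in this class the two halves do not part; this step is of the half with the higher reaction energies. Three classes computed alike, in the order of their median reaction energies, each with that median and with the median of how far the bonds have come at its saddle points: 333 steps of the kind an intramolecular Diels-Alder reaction: -36.3 kcal/mol, 35%; 371 steps of the kind a [2+2] cycloaddition of a ketene with a carbonyl compound to a beta-lactone: -30.4 kcal/mol, 34%; this step's own class, 34 steps: +1.1 kcal/mol, 50%. On a next step of this step's class allow for 2 points to either side of the class's median: eight of ten or more of its steps lie within that. A basis as small as def2-SVP describes oxidised sulfur poorly. For steps of this kind the more reliable ωB97M-V/def2-TZVP puts the barrier about 12 kcal/mol higher than B3LYP-D3(BJ)/def2-SVP does, which would make it about 34 kcal/mol for this step. For steps of this kind ωB97M-V/def2-TZVP puts the reaction energy about 9 kcal/mol higher than B3LYP-D3(BJ)/def2-SVP does, which would make it about +12 kcal/mol for this step. At ωB97M-V/def2-TZVP the median reaction energy for this step's class would be about +10 kcal/mol in place of +1.1 kcal/mol.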